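`N[C:1](O)=[O:2].C[C:7](C)=[CH2:4]`

The bonds to make and the double bonds to give up lie among the atoms C1, O2, C4 and C7 of this reaction: `N[C:1](O)=[O:2].C[C:7](C)=[CH2:4]>>C[C:7]1(C)[O:2][C@:1](N)(O)[CH2:4]1`. What changes in this step is this: a carbon-carbon bond forms, a carbon-oxygen bond forms, a carbon-carbon double bond becomes a single bond and a carbon-oxygen double bond becomes a single bond; the class of this step holds steps that start from two molecules, taken from a public data set and computed anew, that share one pattern of such changes with it. The class takes in which changing bonds share an atom and leaves out all else in a structure; in size the members go up to 10 non-hydrogen atoms. One molecule is carbamic acid, `N[C:1](=[O:2])O`, whose carbon C1 carries an amino group, a hydroxyl group and a double bond to the oxygen O2. The other is isobutene, `[CH2:4]=[C:7](C)C`, whose double bond joins C7, which bears two methyl groups, to C4, a methylene end with hydrogens alone. The new bond C4-C1 forms between that methylene end and the carbon of the acid group. The new bond C7-O2 forms between the substituted alkene carbon and the oxygen that was doubly bonded to C1. C7-C4 drops to a single bond, and C1-O2 drops to a single bond. The product, `C[C:7]1(C)[CH2:4][C@@:1](N)(O)[O:2]1`, is an oxetane: a four-membered ring closed through O2 and C4, each lying between C1 and C7. C1 now bears the amino group, the hydroxyl group, O2 and C4, and it is drawn as a stereocentre. C7 now bears its two methyl groups, O2 and C4. On geometries from B3LYP-D3(BJ)/def2-SVP throughout: electronic energies in the gas phase, with barriers from the separated molecules. Between B3LYP-D3(BJ)/def2-SVP and ωB97M-V/def2-TZVP this step's barrier moves by +1.0 kcal/mol: from 57.0 kcal/mol to 58.0 kcal/mol. Over 193 steps of the class, computed alike, that change has a median of +1.0 kcal/mol; its middle eight tenths run from -0.5 kcal/mol to +3.1 kcal/mol: this step lies inside that span. A median move of +1.0 kcal/mol is less than the scatter around it: the allowance counts for more than the median; for a next step computed alike expect the barrier at ωB97M-V/def2-TZVP within 2.1 kcal/mol of its barrier at B3LYP-D3(BJ)/def2-SVP plus the class's median: of the steps counted, eight of ten or more bear that out. Taken as it is, this step's barrier at B3LYP-D3(BJ)/def2-SVP misses the one at ωB97M-V/def2-TZVP by 1.0 kcal/mol; adding the median gives 58.0 kcal/mol and leaves 0.0 kcal/mol: within the allowance. This step is itself among the 193 steps counted.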